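Before any number, what do the drawn structures say? The reactant `C[C:2](=O)[CH:4]1C[C:5](C)=[N:6][O:7]1` is a five-membered ring that holds O7, N6, C5, an unlabelled methylene carbon and C4. C4 carries one hydrogen and the acetyl group, whose carbonyl carbon is C2. C5 carries a methyl group and is drawn with a double bond to N6. N6 is joined to O7, and O7 in turn to C4.

What has to happen to reach `CC(=O)[C@@]1(C)C[CH-][O+]=N1`? With the labels in place the step reads `C[C:2](=O)[CH:4]1C[C:5](C)=[N:6][O:7]1>>C[C:2](=O)[C@@:5]1(C)C[CH-:4][O+:7]=[N:6]1`. The acetyl group leaves one ring carbon for another: C4-C2 breaks and C2-C5 forms. In the product C5 bears the methyl group, the acetyl group, the methylene carbon and N6, so it has four single bonds as drawn. C4 is left with a formal negative charge, N6-O7 goes from a single to a double bond, and O7 is drawn with a formal positive charge. The product is still a five-membered ring, made of the same five atoms.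

How high is the saddle point for this migration of the acetyl group, and how does the number depend on the level that is asked? A convention is needed before any energy can be read: unless something else is named, an energy here is an electronic energy at B3LYP-D3(BJ)/def2-SVP in the gas phase, and a barrier is counted from the minimum at the reactant end of the path. The saddle point and the minima on both sides were optimised at that level, and the other levels are single points on those structures.

What does the geometry's own level say of the product end? The calculation finds a reaction energy of 46.4 kcal/mol in electronic energy between the minima at the two ends of the path at B3LYP-D3(BJ)/def2-SVP in the gas phase.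

And the barrier, level by level? In the calculation, the barrier in electronic energy above the minimum at the reactant end of the path in the gas phase, always with the saddle point and the minima on both sides as optimised at B3LYP-D3(BJ)/def2-SVP, comes to 61.7 kcal/mol at B3LYP-D3(BJ)/def2-SVP, 66.5 kcal/mol at M06-2X/def2-TZVP and 66.3 kcal/mol at ωB97M-V/def2-TZVP.

What is the shift for the second level named there? Here going from B3LYP-D3(BJ)/def2-SVP to M06-2X/def2-TZVP//B3LYP-D3(BJ)/def2-SVP, in electronic energy in the gas phase, raises the barrier, counted from the minimum at the reactant end of the path, by 4.9 kcal/mol. The product end at this level has a reaction energy of 51.3 kcal/mol in electronic energy between the minima at the two ends of the path at M06-2X/def2-TZVP//B3LYP-D3(BJ)/def2-SVP in the gas phase.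

What of the third level? For it, going from B3LYP-D3(BJ)/def2-SVP to ωB97M-V/def2-TZVP//B3LYP-D3(BJ)/def2-SVP, in electronic energy in the gas phase, raises the barrier, counted from the minimum at the reactant end of the path, by 4.6 kcal/mol. Its single points put the product end at a reaction energy of 51.4 kcal/mol in electronic energy between the minima at the two ends of the path at ωB97M-V/def2-TZVP//B3LYP-D3(BJ)/def2-SVP in the gas phase.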